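A: Three bonds have to change in `C[Se@@:5](=[O:3])[C:9]1(CC#N)CC[CH2:2]1>>C[Se:5][OH:3].N#CC[C:9]1=[CH:2]CC1`: H2-O3 forms, H2-C2 breaks and C9-Se5 breaks.

B: And the bonds that stay in place?

A: As the two sides are drawn, C2-C9 rises to a double bond and Se5-O3 drops to a single bond. C2 and C9 are neighbours in a four-membered carbon ring, both sides keep that ring, and C9 also carries the cyanomethyl group.

B: So O3 takes H2 from C2 and Se5 parts from C9, all in the same step?

A: As drawn, from left to right, this step is a selenoxide syn elimination.

B: Which atoms take part at the saddle point?

A: H2, O3, Se5, C9 and C2: in the transition state these reacting atoms form a ring of five atoms. The saddle point and the minima on both sides were optimised at B3LYP-D3(BJ)/def2-SVP, and every other level is a single point on those geometries.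

B: How high is that saddle point, and how far does the number differ from level to level?

A: The convention comes first: energies are given in electronic energy at B3LYP-D3(BJ)/def2-SVP in the gas phase and a barrier is counted from the reactant at its lowest located minimum, unless something else is named.

B: What does the first single point do to the barrier?

A: Taking the levels one functional after another, in electronic energy in the gas phase, the change from B3LYP-D3(BJ)/def2-SVP to PBE0-D3(BJ)/def2-SVP//B3LYP-D3(BJ)/def2-SVP raises the barrier, counted from the reactant at its lowest located minimum, by 1.2 kcal/mol.

B: And the next functional, on the same basis set?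

A: In electronic energy in the gas phase, the change from B3LYP-D3(BJ)/def2-SVP to ωB97X-D/def2-SVP//B3LYP-D3(BJ)/def2-SVP raises the barrier, counted from the reactant at its lowest located minimum, by 5.2 kcal/mol.

B: And the level with the other basis set?

A: In electronic energy in the gas phase, the change from B3LYP-D3(BJ)/def2-SVP to ωB97M-V/def2-TZVP//B3LYP-D3(BJ)/def2-SVP raises the barrier, counted from the reactant at its lowest located minimum, by 7.9 kcal/mol.

B: Now the barriers themselves, in that order.

A: Starting from the optimised structures, the saddle point stands at a 19.2 kcal/mol barrier above the reactant at its lowest located minimum, in electronic energy at B3LYP-D3(BJ)/def2-SVP in the gas phase. The first single point gives a 20.4 kcal/mol barrier above the reactant at its lowest located minimum, in electronic energy at PBE0-D3(BJ)/def2-SVP//B3LYP-D3(BJ)/def2-SVP in the gas phase. The second puts it at a 24.4 kcal/mol barrier above the reactant at its lowest located minimum, in electronic energy at ωB97X-D/def2-SVP//B3LYP-D3(BJ)/def2-SVP in the gas phase. The third gives a 27.1 kcal/mol barrier above the reactant at its lowest located minimum, in electronic energy at ωB97M-V/def2-TZVP//B3LYP-D3(BJ)/def2-SVP in the gas phase.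

B: Last question: where do the separated products, `C[Se]O` and `N#CCC1=CCC1`, stand against `C[Se@@](=O)C1(CC#N)CCC1`?

A: The optimised structures give a 7.0 kcal/mol reaction energy between the separate, relaxed molecules of the two sides, in electronic energy at B3LYP-D3(BJ)/def2-SVP in the gas phase. The first single point gives a 9.8 kcal/mol reaction energy between the separate, relaxed molecules of the two sides, in electronic energy at PBE0-D3(BJ)/def2-SVP//B3LYP-D3(BJ)/def2-SVP in the gas phase. The second gives a 6.0 kcal/mol reaction energy between the separate, relaxed molecules of the two sides, in electronic energy at ωB97X-D/def2-SVP//B3LYP-D3(BJ)/def2-SVP in the gas phase. The third gives a 6.1 kcal/mol reaction energy between the separate, relaxed molecules of the two sides, in electronic energy at ωB97M-V/def2-TZVP//B3LYP-D3(BJ)/def2-SVP in the gas phase.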